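Start with the groups in `C=[CH:5]/[N:1]=[C:3](/N)[N:8](C)C>>C=[CH:5][N:8](C)C.N[C:3]#[N:1]`: the reactant has a vinyl group on N1, bonded through its inner carbon C5, and a double bond from N1 to C3, and C3 carries an amino group and N8 with its two methyl groups. The class of this step gathers steps that start from one molecule, drawn from a public data set and recomputed alike, in each of which, as here, a carbon-nitrogen bond forms, two carbon-nitrogen bonds break and a carbon-nitrogen double bond becomes a triple bond. Membership goes by the changing bonds and by which of them share an atom, not by what else the molecule bears; the largest member has 9 non-hydrogen atoms. The reactant is a guanidine with C3 as its central carbon, three nitrogens on it. C5 also bears one hydrogen and the double bond to the methylene end of the vinyl group; N1 bears no hydrogen, and neither does C3. The dimethylamino group passes from C3 to C5 here. At the saddle point the reacting atoms N8, C5, N1 and C3 form a ring of four atoms. C5-N1 breaks and N8-C3 breaks, so the reactant comes apart into two molecules. N8-C5 forms and gives the vinyl amine `C=[CH:5][N:8](C)C`, with the vinyl group now on N8. C3-N1 rises to a triple bond in cyanamide, `[N:1]#[C:3]N`, where C3 bears the amino group and N1 bears that triple bond alone. Gas phase, electronic energies, barriers from the minimum at the reactant end of the path; the geometries come from B3LYP-D3(BJ)/def2-SVP. 79.5 kcal/mol at B3LYP/def2-SVP, 78.4 kcal/mol at B3LYP-D3(BJ)/def2-SVP: this step's barrier moves by -1.1 kcal/mol between the two. Eight of ten of the 36 steps of its class computed alike show a move between -1.7 kcal/mol and -0.1 kcal/mol, with a median of -0.8 kcal/mol: this step lies inside that span. The class's median move, -0.8 kcal/mol, is smaller than the allowance, so it is the allowance that counts; take the barrier at B3LYP/def2-SVP of a next step computed alike and add the median of its class; the barrier at B3LYP-D3(BJ)/def2-SVP should lie within 0.9 kcal/mol of that: in the class itself that held for eight of ten or more of the steps. With nothing added this step's barriers at B3LYP/def2-SVP and at B3LYP-D3(BJ)/def2-SVP lie 1.1 kcal/mol apart; the class's median added gives a sum of 78.7 kcal/mol, 0.3 kcal/mol away: within the allowance. This step is one of the 36 steps counted.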